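The reactant `C/[C:9](=[CH:3]/[C:6](C(F)(F)F)=[O:4])[O:1][C:8](=O)c1ccc(C#N)cc1` carries a methyl group and the ester oxygen O1 on C9, and a trifluoromethyl group and the carbonyl oxygen O4 on C6. Between these two carbons stands C3, which bears one hydrogen and is joined to C9 by a double bond and to C6 by a single bond. The reaction as drawn is `C/[C:9](=[CH:3]/[C:6](C(F)(F)F)=[O:4])[O:1][C:8](=O)c1ccc(C#N)cc1>>C[C:9](/[CH:3]=[C:6](/C(F)(F)F)[O:4][C:8](=O)c1ccc(C#N)cc1)=[O:1]`. The step drawn here, read from left to right, is a 1,5-shift of an acyl group between the two oxygens of an enol ester of a 1,3-dicarbonyl compound.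

O1 is bonded to C9 and to the acyl carbon C8. C8 bears a carbonyl oxygen that carries no label and stays doubly bonded to C8 on both sides of the arrow, and a benzene ring with a cyano group para to C8. Across the double bond between C9 and C3, O1 and C6 stand cis, and the methyl group stands trans to C6. The atoms O1, C9, C3, C6 and O4 form an unbranched chain, with C8 attached at its O1 end.

At C8, the new bond O4-C8 forms and O1-C8 breaks. Along the chain, four bonds change in the same step: C9-O1 rises to a double bond, C3-C9 drops to a single bond, C6-C3 rises to a double bond, and O4-C6 drops to a single bond. The product `C[C:9](=[O:1])/[CH:3]=[C:6](\[O:4][C:8](=O)c1ccc(C#N)cc1)C(F)(F)F` is an enol ester at the other oxygen: C9 is a ketone carbon bearing the methyl group, and O4 on C6 bears the acyl group, cis to C9 across the new double bond between C3 and C6.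

Electronic energies in the gas phase, barriers from the reactant at its lowest located minimum; both levels on geometries from B3LYP-D3(BJ)/def2-SVP. This step's barrier is 15.9 kcal/mol at B3LYP/def2-SVP and 15.7 kcal/mol at B3LYP-D3(BJ)/def2-SVP: it moves by -0.2 kcal/mol. Of its class 160 steps are computed alike: for them that move has a median of -0.1 kcal/mol, and eight of ten lie between -1.7 kcal/mol and +0.3 kcal/mol: this step lies inside that span. The class's median move, -0.1 kcal/mol, is small: what counts on a next step of this class computed alike is the allowance: the barrier at B3LYP/def2-SVP with the median added came within 1.6 kcal/mol of the barrier at B3LYP-D3(BJ)/def2-SVP in eight of ten or more of these steps. Held against this step: the sum, 15.8 kcal/mol, lies 0.1 kcal/mol from the barrier at B3LYP-D3(BJ)/def2-SVP, 15.7 kcal/mol: inside the allowance.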